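The forecaster saw only the two drawn molecules, the list of bonds that change, and the level and medium of the calculation; it saw no energy, no length and no bond order. The reaction is `C[NH:4][C:2]#N.C[O:3][CH3:1]>>C[NH:4][CH3:1].C[O:3][C:2]#N`, and partner A is `C[O:3][CH3:1]`, which bears C1 and O3, and partner B is `C[NH:4][C:2]#N`, which bears C2 and N4. Read off the structures, a methyl group passes from oxygen to nitrogen while a cyano group passes from nitrogen to oxygen: C1-N4 forms, O3-C2 forms, C1-O3 breaks and N4-C2 breaks. The four reacting atoms close a ring of four atoms at the transition state.

The forecaster reasoned that a methyl transfer would be most comfortable with the entering and leaving atoms on opposite sides of the carbon. It reasoned that the ring of four atoms would force both heteroatoms to a small angle at the methyl carbon, and that this carbon would be left badly underbonded. The cyano carbon was expected to be more tolerant of an incoming nucleophile, but the forecaster thought that it could not rescue the methyl side of the ring. The lone pairs on oxygen and nitrogen were expected to help somewhat. The forecaster concluded that the barrier should be very large for a step between two neutral molecules. The forecaster judged the step to cost energy overall, arguing that a cyano group should be better stabilised on nitrogen than on oxygen. The forecaster inferred that the transition state would therefore lie toward the products, that the breaking carbon-oxygen bond would be stretched a good deal, and that the new bond from oxygen to the cyano carbon would already be fairly short.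

The geometry comes before the energies. The optimised saddle point has a single imaginary frequency of 597i cm-1, and it shows C1-O3 measuring 2.12 Å at the transition state, against C1-O3 measuring 1.41 Å at the reactant end of the path. On this breaking bond, the blind forecast of 2.05 Å for C1-O3 at the transition state is 0.07 Å shorter than the calculated value and counts as a hit. The new bond at the cyano carbon appears with O3-C2 measuring 2.02 Å. The forecast of 1.85 Å for O3-C2 is 0.17 Å shorter than the calculated value.

How high does this ring of four atoms lie? For all energies, barriers are counted from the separated molecules; unless something else is named they are given in electronic energy, in the gas phase, at ωB97M-V/def2-TZVP//B3LYP-D3(BJ)/def2-SVP. The distortion analysis finds that the 82.0 kcal/mol of electronic energy to distort partner A, the 9.9 kcal/mol of electronic energy to distort partner B and the electronic interaction energy of -7.2 kcal/mol between them add up to the barrier of 84.7 kcal/mol in electronic energy above the separated molecules at B3LYP-D3(BJ)/def2-SVP in the gas phase. The climb itself comes out as a barrier of 91.5 kcal/mol in electronic energy above the separated molecules at ωB97M-V/def2-TZVP//B3LYP-D3(BJ)/def2-SVP in the gas phase. For that quantity, the blind forecast of 58.0 kcal/mol for the barrier in electronic energy above the separated molecules at ωB97M-V/def2-TZVP//B3LYP-D3(BJ)/def2-SVP in the gas phase lies 33.5 kcal/mol under the calculated value.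

There remains the place of the saddle point along the path. In what follows, charges are IAO charges and bond orders are Wiberg bond orders in the IAO basis, at B3LYP-D3(BJ)/def2-SVP. Bond by bond, C1-O3 has covered 58% of the way to its product bond order at the transition state, C1-N4 has covered 40% of the way to its product bond order, and O3-C2 has covered 19% of the way to its product bond order. For the remaining bond, N4-C2 has covered 15% of the way to its product bond order, and on average the four forming and breaking bonds stand at 33% of their change in bond order. Regarding the look of the transition state, the blind forecast that the transition state would be late does not hold: the transition state is early.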